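The forecaster had what any chemist has before a computer gets involved: two drawn structures, the list of bonds that change, the level and the medium, and not one number from the calculation. The step as drawn is `C=[C:7]1CN[CH:4]([NH2:3])[CH2:6]1>>C=[C:7](CN[CH:4]=[CH2:6])[NH2:3]`.

Read it like any reaction scheme. The starting material is a five-membered ring made of C7, a methylene carbon, the ring nitrogen, C4 and C6. C7 carries an exocyclic methylene group. C4 carries the amino group through N3, and it is also bonded to the ring nitrogen. In the product the ring is open, N3 sits on C7, and a double bond joins C4 and C6. So C7-N3 forms, C7-C6 breaks, N3-C4 breaks, and C4-C6 rises to a double bond.

The forecaster reasoned that N3, C4, C6 and C7 would make up a four-centre shift with little charge separation. It expected such a shift to be costly because the nitrogen would have to bridge two carbons while C7-C6 was only partly broken and the new double bond only partly formed. The forecaster thought the ring nitrogen could lend some help at C4 as the amino group departed. It judged that the barrier should land between a polar substitution and a purely thermal four-centre shift. The forecaster expected C7-C6 and C7-N3 to stand at the same stretched distance in the transition state. It reasoned that reactant and product should be of comparable stability, so the transition state should sit centrally along the path.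

Now to the calculation. The question of cost comes next, and for it unless something else is named, an energy here is an electronic energy at ωB97M-V/def2-TZVP on geometries from B3LYP-D3(BJ)/def2-SVP in the gas phase, and a barrier is counted from the minimum at the reactant end of the path. Getting from the ring to the open chain takes a barrier of 85.5 kcal/mol in electronic energy above the minimum at the reactant end of the path at ωB97M-V/def2-TZVP//B3LYP-D3(BJ)/def2-SVP in the gas phase. The blind forecast of 52.0 kcal/mol for the barrier in electronic energy above the minimum at the reactant end of the path at ωB97M-V/def2-TZVP//B3LYP-D3(BJ)/def2-SVP in the gas phase lies 33.5 kcal/mol under the calculated value. Across the whole step there is a reaction energy in electronic energy between the minima at the two ends of the path at ωB97M-V/def2-TZVP//B3LYP-D3(BJ)/def2-SVP in the gas phase that comes to 8.1 kcal/mol. At this level the step is more uphill than the forecaster's guess of comparable stability implied.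

Back at the atoms, the optimised transition state has a single imaginary frequency of 380i cm-1. Of the stretching of the three forming and breaking bonds in the imaginary mode, C7-C6 makes up 77%. The ring bond goes from C7-C6 at 1.52 Å at the reactant end of the path to C7-C6 at 2.05 Å at the transition state. The forecast of 2.10 Å for C7-C6 is 0.05 Å longer than the calculated value and counts as a hit. At the new bond, the structure has C7-N3 at 1.59 Å. The forecast of 2.10 Å for C7-N3 is 0.51 Å longer than the calculated value. The path carries on to C7-N3 at 1.38 Å at the product end of the path. The bond to the amino nitrogen goes from N3-C4 at 1.45 Å at the reactant end of the path to N3-C4 at 1.52 Å at the transition state.

Next come the electrons. The bond orders are of Wiberg's kind, in the IAO basis and the charges are IAO charges, at B3LYP-D3(BJ)/def2-SVP. The migrating nitrogen has -0.56 e on N3 at the reactant end of the path, against -0.25 e on N3 at the transition state. The ring carbon C6 has -0.27 e on C6 at the reactant end of the path, against -0.48 e on C6 at the transition state. These shifts at N3 and C6 point to more charge separation than the forecaster expected. The transition state shows a bond order of 0.77 for C7-N3 and a bond order of 0.50 for C7-C6. Between the two carbons of the new double bond stands a bond order of 1.05 for C4-C6. The bond order of C7-C6 at the transition state, 0.50, is smaller than that of N3-C4, 0.88.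

How far has each bond come? C7-N3 has made 66% of its change in bond order at the transition state, while C7-C6 has made 51% of its change in bond order. N3-C4 has made 13% of its change in bond order, and at the transition state, C7-C6 is further along than N3-C4. The three forming and breaking bonds have made 43% of their change in bond order on average at the transition state. Along the path the bonds change in one stage. On the position of the saddle point along the path, the blind forecast that the transition state would be central holds: this is a central transition state.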